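Which way does `C=CCOc1ccc(-c2ccccn2)cc1` go when its allyl group moves from the oxygen onto the ring, through a boat or through a chair transition state, and how high is each barrier?

Let us start with the drawing and take it atom by atom. `c1ccc(-[c:9]2cc[c:8]([O:11][CH2:1][CH:6]=[CH2:13])[cH:12][cH:4]2)nc1` has O11 on the ring carbon C8, and O11 also carries the allyl chain: C1 is the methylene bound to the oxygen, C6 is the middle carbon, and C13 is the methylene end of the double bond. Beside C8 in the ring stands C12, which carries a hydrogen, and beside C12 stands C4. C9, para to C8, carries the pyridyl group.

Now the change as drawn: `c1ccc(-[c:9]2cc[c:8]([O:11][CH2:1][CH:6]=[CH2:13])[cH:12][cH:4]2)nc1>>C1=C[C:9](c2ccccn2)=[CH:4][C@H:12]([CH2:13][CH:6]=[CH2:1])[C:8]1=[O:11]`. C12-C13 forms and O11-C1 breaks, in the same step. The bonds around them change as well. C8-O11 rises to a double bond, and so do C1-C6 and C4-C9. C6-C13 drops to a single bond, and so do C12-C8 and C12-C4. The chain is now attached through C13, the end that was free, and C1 becomes the new methylene end.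

Both paths make and break these same bonds. The fork lies in the shape of the transition state: at the saddle point, the six atoms of the ring in which the bonds form and break lie roughly as in the boat form of cyclohexane on one path and as in its chair form on the other. The products are drawn as `[CH2:1]=[CH:6][CH2:13][C@H:12]1[CH:4]=[C:9](c2ccccn2)C=C[C:8]1=[O:11]` for the boat path and `[CH2:1]=[CH:6][CH2:13][C@@H:12]1[CH:4]=[C:9](c2ccccn2)[CH:2]=[CH:10][C:8]1=[O:11]` for the chair path. These are mirror images, and the configuration drawn at C12 is arbitrary: each path gives both enantiomers.

One definition before we go on: by bond order is meant the Wiberg bond order in the IAO basis, at B3LYP-D3(BJ)/def2-SVP. Three questions stay open. How far have the two bonds come at each saddle point? Which of them has come further? How high is each barrier, counted from the same reactant?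

Take the boat path. Its saddle point has C12-C13 at 2.28 Å and O11-C1 at 2.23 Å at the boat transition state. On average the two forming and breaking bonds stand at 55% of their change in bond order, and O11-C1 is further along than C12-C13 at the boat transition state.

Now the chair path, step by step in the same way. Its saddle point has C12-C13 at 2.22 Å and O11-C1 at 2.15 Å at the chair transition state. On average the two forming and breaking bonds stand at 55% of their change in bond order, and O11-C1 is further along than C12-C13 at the chair transition state. On the place of the saddle point along each path, the transition state is central in both paths.

Next come the energies. As a convention, unless something else is named, barriers are counted from the reactant at its lowest located minimum and given in electronic energy, in the gas phase, at ωB97M-V/def2-TZVP//B3LYP-D3(BJ)/def2-SVP. Comparing the two products, the reaction energy in electronic energy between the reactant and the product, each at its lowest located minimum at ωB97M-V/def2-TZVP//B3LYP-D3(BJ)/def2-SVP in the gas phase on the boat path, 8.8 kcal/mol, and that on the chair path, 8.8 kcal/mol, are about the same. For the two saddle points, going from the boat path to the chair path lowers the barrier in electronic energy above the reactant at its lowest located minimum at ωB97M-V/def2-TZVP//B3LYP-D3(BJ)/def2-SVP in the gas phase by 4.6 kcal/mol, from 44.9 kcal/mol to 40.3 kcal/mol. The chair path is favoured over the boat path, of the paths computed. Beside that pair stands a second one: the barrier in electronic energy above the reactant at its lowest located minimum at B3LYP-D3(BJ)/def2-SVP in the gas phase on the chair path, 34.6 kcal/mol, is lower than that on the boat path, 37.9 kcal/mol.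

Where do the two saddle points differ in their geometry? Look at the forming bond: C12-C13 at the chair transition state, 2.22 Å, is shorter than that bond at the boat transition state, 2.28 Å. Look at the breaking bond: O11-C1 at the chair transition state, 2.15 Å, is shorter than that bond at the boat transition state, 2.23 Å. How far have the two bonds come on average? The mean share of their change in bond order that the two forming and breaking bonds have made at the boat transition state, 55%, and that at the chair transition state, 55%, are about the same. How even is their progress? The synchronicity at the chair transition state, 0.70, is larger than that at the boat transition state, 0.64.

Does the barrier go along with the O11-C1 distance at the transition state?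

In this pair the lower barrier in electronic energy above the reactant at its lowest located minimum at ωB97M-V/def2-TZVP//B3LYP-D3(BJ)/def2-SVP in the gas phase goes with the shorter O11-C1 distance at the transition state.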